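Start with what sits around the reacting atoms. In `C[CH:5]=[N+:1]=[N-:3]` the carbon C5 carries a methyl group and one hydrogen, and it is tied to the central nitrogen N1, with N3 at the end of the chain. In `C[C:9](Oc1ccccc1)=[CH2:4]` C9 carries a methyl group and a phenoxy group, while C4 is a bare methylene end with two hydrogens. One end of the alkene holds both substituents and the other holds none.

The step as drawn is `C[CH:5]=[N+:1]=[N-:3].C[C:9](Oc1ccccc1)=[CH2:4]>>C[C@H:5]1[N:1]=[N:3][C@:9](C)(Oc2ccccc2)[CH2:4]1`. As drawn, from left to right, this step is a 1,3-dipolar cycloaddition of a diazo compound to an alkene. C5-C4 forms, N3-C9 forms, and the two molecules close into one five-membered ring made of C5, N1, N3, C9 and C4. C5-N1 drops to a single bond, and C4-C9 drops to a single bond. The methyl group stays on C5, and the methyl and phenoxy groups stay on C9, so C9 ends up as a ring carbon bonded to N3.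

At the saddle point the reacting atoms form a ring of five atoms. That saddle point and the minima on both sides were optimised at B3LYP-D3(BJ)/def2-SVP, and every other level here is a single point on those geometries. How high does the saddle point stand above the two starting molecules? How much does that number differ from one level to the next? Unless the sentence names something else, read every energy as electronic energy at B3LYP-D3(BJ)/def2-SVP in the gas phase and every barrier as measured from the separated molecules. The geometry's own level gives a barrier of 14.2 kcal/mol above the separated molecules, in electronic energy at B3LYP-D3(BJ)/def2-SVP in the gas phase.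

Now the other levels, one at a time. The first single point gives a barrier of 15.5 kcal/mol above the separated molecules, in electronic energy at PBE0-D3(BJ)/def2-TZVP//B3LYP-D3(BJ)/def2-SVP in the gas phase. The second gives a barrier of 18.0 kcal/mol above the separated molecules, in electronic energy at ωB97M-V/def2-TZVP//B3LYP-D3(BJ)/def2-SVP in the gas phase. The third gives a barrier of 17.4 kcal/mol above the separated molecules, in electronic energy at ωB97X-D/def2-SVP//B3LYP-D3(BJ)/def2-SVP in the gas phase.

How far apart do the two sides of the equation lie, once the ring is closed and relaxed? The geometry's own level gives a reaction energy that comes to -34.8 kcal/mol between the separate, relaxed molecules of the two sides, in electronic energy at B3LYP-D3(BJ)/def2-SVP in the gas phase. The first single point gives a reaction energy that comes to -39.3 kcal/mol between the separate, relaxed molecules of the two sides, in electronic energy at PBE0-D3(BJ)/def2-TZVP//B3LYP-D3(BJ)/def2-SVP in the gas phase. The second gives a reaction energy that comes to -40.4 kcal/mol between the separate, relaxed molecules of the two sides, in electronic energy at ωB97M-V/def2-TZVP//B3LYP-D3(BJ)/def2-SVP in the gas phase. The third gives a reaction energy that comes to -41.5 kcal/mol between the separate, relaxed molecules of the two sides, in electronic energy at ωB97X-D/def2-SVP//B3LYP-D3(BJ)/def2-SVP in the gas phase.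

Back to the saddle point, to set each barrier against the one at the geometry's own level. For the first single point, from B3LYP-D3(BJ)/def2-SVP to PBE0-D3(BJ)/def2-TZVP//B3LYP-D3(BJ)/def2-SVP the barrier, counted from the separated molecules, rises by 1.3 kcal/mol; both barriers are in electronic energy in the gas phase. For the second, from B3LYP-D3(BJ)/def2-SVP to ωB97M-V/def2-TZVP//B3LYP-D3(BJ)/def2-SVP the barrier, counted from the separated molecules, rises by 3.8 kcal/mol; both barriers are in electronic energy in the gas phase. For the third, from B3LYP-D3(BJ)/def2-SVP to ωB97X-D/def2-SVP//B3LYP-D3(BJ)/def2-SVP the barrier, counted from the separated molecules, rises by 3.2 kcal/mol; both barriers are in electronic energy in the gas phase.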